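Look at the reacting atoms in `C[C:5]#[N+:8][O-:3].C/[CH:4]=[N:2]/C>>C[C:5]1=[N:8][O:3][C@@H:4](C)[N:2]1C`, and start with what sits on them. You find three methyl groups: one on C5, one on C4 and one on N2. Beyond these, C4 carries one hydrogen, while N8 and O3 carry no further group.

The step drawn here, read from left to right, is a 1,3-dipolar cycloaddition of a nitrile oxide to an imine.

Which molecule is which? The nitrile oxide is `C[C:5]#[N+:8][O-:3]`: a chain of three atoms, C5, N8 and O3, with a triple bond between C5 and N8, a formal positive charge on N8 and a formal negative charge on O3. The imine is `C/[CH:4]=[N:2]/C`: C4 is joined to N2 by a double bond, and neither atom bears a formal charge.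

Where are the reacting ends? In the nitrile oxide they are C5 and O3, the two ends of the chain. In the imine they are C4 and N2, the two atoms of the double bond. Which end meets which? Read the labels: C5 goes to N2, and O3 goes to C4, so two bonds form, C5-N2 and O3-C4. What becomes of the multiple bonds? C5-N8 drops to a double bond, and N2-C4 drops to a single bond. At the saddle point the reacting atoms form a ring of five atoms.

What is new in the product? The two new bonds close a ring. N2 now bears C5, C4 and its methyl group; C4 is a stereocentre bearing O3, N2, its methyl group and its hydrogen; N8 and O3 bear no formal charge.

Geometries from B3LYP-D3(BJ)/def2-SVP; on them electronic energies in the gas phase, barriers from the separated molecules. This step's barrier reads 14.6 kcal/mol at B3LYP/def2-SVP and 8.0 kcal/mol at B3LYP-D3(BJ)/def2-SVP, a move by -6.6 kcal/mol. Its class, 57 steps computed alike, has a median of -7.9 kcal/mol for that change, with eight of ten from -9.2 kcal/mol to -5.7 kcal/mol: this step lies inside that span. Add the class's median to a barrier at B3LYP/def2-SVP: in eight of ten or more of these steps the sum lay within 2.2 kcal/mol of the barrier at B3LYP-D3(BJ)/def2-SVP; on a next step of the class allow for as much. This step's own sum, 6.7 kcal/mol, misses its barrier at B3LYP-D3(BJ)/def2-SVP by 1.3 kcal/mol: within the allowance; with nothing added the two barriers lie 6.6 kcal/mol apart; this step is one of the 57 steps counted.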